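The forecaster could see the two drawn structures, the list of bonds that change, and nothing that a computer had produced: no geometry of the saddle point, no energy, no bond order. The reactant is `C[C@@H]1O[CH2:8][C@@H:7]1[O:2]C`, a four-membered ring of three carbons and one oxygen. Its carbon C7 carries the methoxy oxygen O2, and the neighbouring ring carbon C8, which sits next to the ring oxygen, carries the hydrogen H8. The product is `C[C@@H]1O[C@H:8]([O:2]C)[CH2:7]1`, with the same ring, but now O2 is on C8 and the former H8 is on C7. Four bonds change between the two pictures. O2-C7 breaks and O2-C8 forms. C8-H8 breaks and C7-H8 forms. The four reacting atoms make a ring of four at the transition state, and the product side is one molecule.

The forecaster pictured a single swap in which both groups would bridge the bond between C7 and C8 at once. It reasoned that the ring could not open to help and that each migrating group would have to be partly bonded to two carbons. The forecaster argued that the hydrogen and the oxygen would have to exchange places over the same carbon-carbon bond, so the barrier should be very costly, of the kind it associated with thermal group exchanges on a saturated bond. On the shape of the saddle point, the forecaster thought that two oxygens on one carbon should stabilise the product. The forecaster judged that both groups would nevertheless be about evenly shared between the two carbons, so the transition state was expected to be central. For the oxygen it expected both of its contacts to be stretched to a like degree, with the breaking O2-C7 contact expected to be the slightly tighter of the two.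

The saddle point and the energies at B97-D3/def2-mSVP are those of the data set of Grambow, Pattanaik and Green: electronic energies in the gas phase, each side as the set optimised it. The set checked that the motion of the imaginary mode fits the bonds that change and reports no path followed down from the saddle point. Bond orders (Wiberg, IAO basis) and IAO charges are ours, at B3LYP-D3(BJ)/def2-SVP on the set's geometries, as is any energy named at that level.

What does the oxygen look like at the saddle point? In the reactant the calculation gives an O2-C7 distance of 1.41 Å in the reactant. At the saddle point it gives an O2-C7 distance of 2.01 Å at the transition state and an O2-C8 distance of 2.42 Å. The bond orders put a figure on the same two contacts: the calculation gives O2-C7 with a bond order of 0.32 and O2-C8 with a bond order of 0.15. On how these two stand to each other: at the transition state, O2-C7 is further along than O2-C8. The oxygen also carries charge there, with a charge of -0.38 e on O2 in the reactant against a charge of -0.65 e on O2 at the transition state.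

Now the hydrogen. The calculation shows a C8-H8 distance of 1.62 Å and a C7-H8 distance of 1.40 Å. In shares of change, C8-H8 has made 68% of its change in bond order, and C7-H8 has made 47% of its change in bond order. For the two breaking bonds, at the transition state, O2-C7 and C8-H8 are about equally far along. Over the whole set, the four forming and breaking bonds have made 49% of their change in bond order on average at the transition state.

Then the energies. For the forward direction the calculation gives a barrier above the reactant that comes to 94.8 kcal/mol. Between the two sides it gives a reaction energy of -7.3 kcal/mol. For the way back it gives a reverse barrier of 102.1 kcal/mol above the product.

That leaves the verdicts, item by item. On the height of the barrier: the blind forecast of 70.0 kcal/mol for the barrier lies 24.8 kcal/mol under the calculated value. On the breaking bond of the oxygen: the blind forecast of 1.95 Å for O2-C7 at the transition state is 0.06 Å shorter than the calculated value and counts as a hit. On its forming bond: the forecast of 2.02 Å for O2-C8 is 0.40 Å shorter than the calculated value. On the look of the saddle point: the blind forecast that the transition state would be central holds: the transition state is central.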